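Student: How far does the barrier of this step depend on the kind of calculation behind it, and what do I allow for on the next one like it?

Tutor: Let us begin with the groups on the drawing: `O=C(C(F)(F)F)[C:4]1=[CH:6][CH2:1][CH2:9][CH:3]=[CH:12]1.O=C1OC(=O)[CH:2]=[CH:7]1>>O=C(C(F)(F)F)[c:4]1[cH:6][cH:1][cH:9][cH:3][cH:12]1.O=C1OC(=O)[CH2:2][CH2:7]1`. The step drawn here, read from left to right, is a transfer of two hydrogens from a dihydroarene to an alkene, drawn as one step.

The dihydroarene is `O=C([C:4]1=[CH:6][CH2:1][CH2:9][CH:3]=[CH:12]1)C(F)(F)F`, a six-membered carbon ring. C4 carries a trifluoroacetyl group, a ketone carbonyl joined to a trifluoromethyl group. C4 is double-bonded to C6 and singly bonded to C12, and C12 is double-bonded to C3. The two saturated ring atoms, C1 and C9, are neighbours, and each is a methylene carbon with hydrogen as its only substituent. H1 is the hydrogen that moves from C1, and H9 is the one that moves from C9. C1 is also bonded to C6, and C9 to C3.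

The alkene is `O=C1[CH:7]=[CH:2]C(=O)O1`, maleic anhydride, a five-membered ring of four carbons and one oxygen. C2 and C7 are joined by the double bond, and each bears one hydrogen and one ring carbonyl group.

Now the bonds. The H1-C1 bond breaks and H1-C7 forms. The C9-H9 bond breaks and H9-C2 forms. C7-C2 drops to a single bond. In the six-membered ring, C1-C9, C1-C6, C9-C3 and C4-C12 gain double-bond character. C3-C12 and C4-C6, drawn double on the left, are bonds of a benzene ring on the right. That new benzene ring bears the trifluoroacetyl group on C4, and the anhydride ring is now saturated, with H9 new on C2 and H1 new on C7.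

Counted from the separated molecules: electronic energies, gas phase, geometries from B3LYP-D3(BJ)/def2-SVP throughout. From B3LYP-D3(BJ)/def2-SVP to ωB97M-V/def2-TZVP this step's barrier goes from 18.2 kcal/mol to 30.1 kcal/mol: by +11.9 kcal/mol. That move has a median of +11.4 kcal/mol in its class (33 steps computed alike) and runs from +10.8 kcal/mol to +11.9 kcal/mol in eight of ten: this step lies at the upper edge of that span. Add the class's median to a barrier at B3LYP-D3(BJ)/def2-SVP: in eight of ten or more of these steps the sum lay within 0.6 kcal/mol of the barrier at ωB97M-V/def2-TZVP; on a next step of the class allow for as much. For this step too the sum came within the allowance: 29.6 kcal/mol, 0.5 kcal/mol from its barrier at ωB97M-V/def2-TZVP; with nothing added the two barriers lie 11.9 kcal/mol apart; this step is itself among the 33 steps counted.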